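Bonds to make and bonds to break can be read off the drawing: `O=C([C:3]([C@@H](O)CO)=[CH2:5])OC[C@@H]1[C@@H](O)[C@@H]([C@H]([C@H](Oc2ccc(O)cc2)O1)O)O.C1CCCC[CH:2]1>>C1CC[CH:2]([CH2:5][C:3](C(=O)OC[C@H]2O[C@H]([C@@H]([C@@H](O)[C@@H]2O)O)Oc2ccc(O)cc2)[C@@H](O)CO)CC1`. C5-C2 forms, joining the methylene carbon C5 of the substrate to C2, the ring carbon of the cyclohexyl radical that carries the unpaired electron. No bond breaks. C5-C3, the carbon-carbon double bond of the substrate, falls to a single bond. The step is an attack of a carbon radical at the methylene end of an alkene that bears a carbonyl group.

Now the neighbours of the reacting atoms. C5 carries two hydrogens and is bonded to C3. C3 carries the ester carbonyl group and a side chain of two carbons, each with a hydroxyl group. C2 carries one hydrogen and sits between two ring carbons. The cyclohexyl radical is a ring of six carbons. The ester oxygen of the substrate leads, through a methylene group, to a ring of five carbons and one oxygen. In the product the unpaired electron is drawn on C3, next to the ester carbonyl group and the side chain.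

How close are C5 and C2 in the transition structure, and how long is the old double bond there? The computation shows C5-C2 at 2.32 Å at the saddle and C5-C3 at 1.35 Å at the transition state. Beside these stands C5-C3 at 1.33 Å at the start of the path. Then come C5-C2 at 1.56 Å at the product end and C5-C3 at 1.49 Å at the path's end.

How high is the barrier, and where does the step finish? For the energies, the zero is the complex of both partners, in gas-phase electronic energy. The origin of geometries and energies is OrbMol v2 (a neural network potential). The addition of the cyclohexyl radical to the substrate comes out with a 5.9 kcal/mol barrier. For the whole step, the calculation puts down a reaction energy of -24.9 kcal/mol between the minima at either end. The barrier counts from one arrangement and conformer of the partners, and a lower one may exist. The potential was fitted to ωB97M-V in def2-TZVPD.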